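`Clc1ccc([CH:2]=[N+:9]=[N-:8])cc1.c1cc(C[C:7]#[CH:1])co1`

One position changes across this series: the group on the methylene carbon attached to the alkyne carbon C7. Four groups are tried there: 3-furyl, methoxycarbonyloxy, methoxymethyl and oxazol-2-yl. The four alkynes, in that order, are `[CH:1]#[C:7]Cc1ccoc1`, `[CH:1]#[C:7]COC(=O)OC`, `[CH:1]#[C:7]CCOC` and `[CH:1]#[C:7]Cc1ncco1`. Each ends in the carbon C1, which bears a hydrogen and is triply bonded to C7. The partner is `[N-:8]=[N+:9]=[CH:2]c1ccc(Cl)cc1` in every case. Its carbon C2 carries a hydrogen and a chlorophenyl ring and is double-bonded to N9, and N9 is bonded in turn to the terminal nitrogen N8.

With its atoms labelled, the 3-furyl member reads `Clc1ccc([CH:2]=[N+:9]=[N-:8])cc1.c1cc(C[C:7]#[CH:1])co1>>Clc1ccc([C@H:2]2[N:9]=[N:8][CH:1]=[C:7]2Cc2ccoc2)cc1`. The other three members carry the same labels on their reacting atoms. In each of them two bonds form, C2-C7 and N8-C1, and no bond is drawn as breaking. C2-N9 drops to a single bond. C7-C1, triple in the alkyne, is drawn double in the product. C2 ends up bonded to its hydrogen, the chlorophenyl ring, N9 and C7. In the product, C2, N9, N8, C1 and C7 make up a five-membered ring. At the transition state, too, the reacting atoms form a ring of five atoms. In every member as drawn, the substituted alkyne carbon C7 binds C2 and the terminal carbon C1 binds N8.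

The varied group is bonded to none of these five atoms, and the methylene stands between it and C7. Two groupings can be read off the drawings. The first goes by the atom that the methylene binds. In the methoxycarbonyloxy member that atom is an oxygen, which leads on to a carbonyl carbon and a methoxy group. In the other three members it is a carbon. The second grouping separates rings from chains. The 3-furyl and oxazol-2-yl groups are both five-membered rings containing an oxygen, and the oxazol-2-yl ring contains a nitrogen as well. Its attached carbon lies between the ring oxygen and the ring nitrogen, whereas the attached carbon of the 3-furyl ring has only ring carbons as neighbours. The methoxycarbonyloxy and methoxymethyl groups are open chains. The methoxymethyl chain runs through a second methylene to an oxygen and a methyl group.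

How high is the climb to the transition state in each member, and do the barriers divide along either grouping? Unless something else is named, barriers are counted from the separated molecules and given in electronic energy, in the gas phase, at ωB97M-V/def2-TZVP//B3LYP-D3(BJ)/def2-SVP. In rising order of the barrier in electronic energy above the separated molecules at ωB97M-V/def2-TZVP//B3LYP-D3(BJ)/def2-SVP in the gas phase: the oxazol-2-yl member, 13.2 kcal/mol, and the methoxycarbonyloxy member, 13.5 kcal/mol, about the same; the 3-furyl member, 15.6 kcal/mol, and the methoxymethyl member, 16.0 kcal/mol, about the same.

Which other quantity changes from member to member along with these barriers? The candidates can be taken one at a time, beginning with the bonds themselves. The bond orders are of Wiberg's kind, in the IAO basis, at B3LYP-D3(BJ)/def2-SVP. Where on the path do the four transition states stand? The transition state is early in all four members.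

Which of the two new bonds has come further in each member? C2-C7 stands at 29% of its change in bond order at the transition state of the 3-furyl member, and N8-C1 stands at 26% of its change in bond order. At the transition state of the 3-furyl member, C2-C7 and N8-C1 are about equally far along. Turning to the open chain with the carbonate oxygen, C2-C7 stands at 29% of its change in bond order at the transition state of the methoxycarbonyloxy member, and N8-C1 stands at 26% of its change in bond order. The chain with the ether oxygen comes next: C2-C7 stands at 29% of its change in bond order at the transition state of the methoxymethyl member, and N8-C1 stands at 27% of its change in bond order. At the transition state of the methoxymethyl member, C2-C7 and N8-C1 are about equally far along. For the second ring, C2-C7 stands at 29% of its change in bond order at the transition state of the oxazol-2-yl member, and N8-C1 stands at 26% of its change in bond order.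

How evenly do the two forming bonds share the change? The optimised structures of the two ring-bearing members carry a synchronicity of 0.95 at the transition state of the 3-furyl member and a synchronicity of 0.94 at the transition state of the oxazol-2-yl member. Those of the two chain-bearing members carry a synchronicity of 0.94 at the transition state of the methoxycarbonyloxy member and a synchronicity of 0.96 at the transition state of the methoxymethyl member.

And the distance between the terminal nitrogen and the terminal carbon, at the point where that bond is still forming? The calculation has N8-C1 measuring 2.23 Å at the transition state of the 3-furyl member and N8-C1 measuring 2.25 Å at the transition state of the oxazol-2-yl member for the two ring-bearing members. For the two chains it has N8-C1 measuring 2.25 Å at the transition state of the methoxycarbonyloxy member and N8-C1 measuring 2.22 Å at the transition state of the methoxymethyl member.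

Now the reaction energies. In rising order of the reaction energy in electronic energy between the separate, relaxed molecules of the two sides at ωB97M-V/def2-TZVP//B3LYP-D3(BJ)/def2-SVP in the gas phase: the methoxycarbonyloxy member, -56.9 kcal/mol, and the oxazol-2-yl member, -56.0 kcal/mol, about the same; the 3-furyl member, -54.8 kcal/mol, and the methoxymethyl member, -54.6 kcal/mol, about the same. Does the reaction energy go along with the barrier here? Among the four members, in every pair that differs in both, the lower barrier in electronic energy above the separated molecules at ωB97M-V/def2-TZVP//B3LYP-D3(BJ)/def2-SVP in the gas phase goes with the lower reaction energy between the separate, relaxed molecules of the two sides.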